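`C[Si](C)(C)[C:2]([N:1](C)[CH2:5][CH:4]=[CH2:9])=[CH2:7]`

Before any number is quoted, which atoms take part? Six of them form the ring in which the bonds change: N1, C2, C7, C9, C4 and C5. In the reactant `C[Si](C)(C)[C:2]([N:1](C)[CH2:5][CH:4]=[CH2:9])=[CH2:7]`, N1 carries a methyl group, the allyl chain that starts at C5, and the vinyl carbon C2, which also bears the trimethylsilyl group. In the product `C[Si](C)(C)/[C:2](=[N:1]\C)[CH2:7][CH2:9][CH:4]=[CH2:5]` the allyl chain has moved from nitrogen to carbon. C7-C9 forms and N1-C5 breaks. C2-N1 rises to a double bond, and so does C5-C4. C7-C2 drops to a single bond, and so does C4-C9. At the saddle point the ring of six reacting atoms has the boat shape.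

How high is the barrier? That question cannot be answered until it is settled what kind of energy is meant and from where it is counted. The convention comes in one sentence: unless something else is named, an energy here is an electronic energy at ωB97M-V/def2-TZVP on geometries from B3LYP-D3(BJ)/def2-SVP in the gas phase, and a barrier is counted from the reactant at its lowest located minimum. On that footing the saddle point stands at a 45.5 kcal/mol barrier in electronic energy above the reactant at its lowest located minimum at ωB97M-V/def2-TZVP//B3LYP-D3(BJ)/def2-SVP in the gas phase.

What happens once the vibrations of the nuclei are let in? As the frequencies have it, going from electronic energy to electronic energy with zero-point energy at B3LYP-D3(BJ)/def2-SVP in the gas phase lowers the barrier, counted from the reactant at its lowest located minimum, by 1.5 kcal/mol. The step then shows a 43.9 kcal/mol barrier in electronic energy with zero-point energy above the reactant at its lowest located minimum at ωB97M-V/def2-TZVP//B3LYP-D3(BJ)/def2-SVP in the gas phase.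

And with the thermal terms? Here going from electronic energy to enthalpy at B3LYP-D3(BJ)/def2-SVP in the gas phase lowers the barrier, counted from the reactant at its lowest located minimum, by 1.9 kcal/mol. The result is a 43.6 kcal/mol barrier in enthalpy above the reactant at its lowest located minimum at ωB97M-V/def2-TZVP//B3LYP-D3(BJ)/def2-SVP in the gas phase.

What does the entropy term do to this? For this step going from electronic energy to free energy (harmonic, 1 atm) at B3LYP-D3(BJ)/def2-SVP in the gas phase moves the barrier, counted from the reactant at its lowest located minimum, by 0.7 kcal/mol, which counts as about the same. Quoted that way, the reaction has a 44.8 kcal/mol barrier in free energy (harmonic, 1 atm) above the reactant at its lowest located minimum at ωB97M-V/def2-TZVP//B3LYP-D3(BJ)/def2-SVP in the gas phase.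

Can the harmonic entropy of the softest vibrations be trusted? The treatment after Grimme places the entropy of each vibration between that of a harmonic oscillator and that of a free rotor, closer to the rotor the softer the vibration, while zero-point energy and enthalpy stay harmonic. With it the calculation arrives at a 44.4 kcal/mol barrier in free energy (low modes after Grimme, 1 atm) above the reactant at its lowest located minimum at ωB97M-V/def2-TZVP//B3LYP-D3(BJ)/def2-SVP in the gas phase.

One item remains to be checked, the standard state. What does the change of standard state do where one molecule turns into one molecule? In the harmonic treatment the answer is a 44.8 kcal/mol barrier in free energy (harmonic, 1 M) above the reactant at its lowest located minimum at ωB97M-V/def2-TZVP//B3LYP-D3(BJ)/def2-SVP in the gas phase. With the soft vibrations handled after Grimme, the same saddle point gives a 44.4 kcal/mol barrier in free energy (low modes after Grimme, 1 M) above the reactant at its lowest located minimum at ωB97M-V/def2-TZVP//B3LYP-D3(BJ)/def2-SVP in the gas phase.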